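`C[C:1]1(C)[CH:7]=[C:3](c2ccc([N+](=O)[O-])cc2)[CH:8]=[CH:2][S:4]1`

A: One bond has to break, S4-C1, and no bond between two unbonded atoms has to form: `C[C:1]1(C)[CH:7]=[C:3](c2ccc([N+](=O)[O-])cc2)[CH:8]=[CH:2][S:4]1>>C[C:1](C)=[CH:7]/[C:3](c1ccc([N+](=O)[O-])cc1)=[CH:8]\[CH:2]=[S:4]`.

B: Walk me round the ring on the left.

A: The ring has six atoms: S4, C1, C7, C3, C8 and C2. C1 carries two methyl groups, C3 carries the nitrophenyl group, and C7, C8 and C2 each carry one hydrogen. S4 is joined to C1 and C2.

B: And the open chain on the right?

A: One end of the chain is C1 with its two methyl groups. The other end is S4, which now has C2 as its only neighbour. C1-C7 rises to a double bond. C7-C3 drops to a single bond. C3-C8 rises to a double bond. C8-C2 drops to a single bond. S4-C2 rises to a double bond.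

B: The nitrophenyl group stays on C3, and the two methyl groups stay on C1?

A: Yes, the drawing on the right has them in those places.

A: The step drawn here, read from left to right, is a six-electron ring opening of a 2H-thiopyran, in which the bond from sulfur to the saturated ring carbon breaks, to an open-chain thiocarbonyl compound with a cis middle double bond.

B: What do the energies and bond orders on this path refer to?

A: Barriers are counted from the minimum at the reactant end of the path; unless something else is named they are given in electronic energy, in the gas phase, at B3LYP-D3(BJ)/def2-SVP. By bond order is meant the Wiberg bond order in the IAO basis, by charge the IAO charge. The path runs in one stage.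

B: Then take the path from the reactant end, with S4-C1 in view. Where on it is that bond half changed?

A: S4-C1 is half changed at 49% of the stretch of the path in which the bonds change.

B: Which distance, bond order and energy go with S4-C1 around there?

A: In the calculation, at 51% of the stretch of the path in which the bonds change the electronic energy at B3LYP-D3(BJ)/def2-SVP in the gas phase is 21.0 kcal/mol above the minimum at the reactant end of the path, with S4-C1 at 2.49 Å (bond order 0.45).

B: Where does the transition state lie?

A: The transition state lies at 66% of the stretch of the path in which the bonds change.

B: How high does it stand?

A: The calculation gives a barrier of 21.9 kcal/mol in electronic energy above the minimum at the reactant end of the path at B3LYP-D3(BJ)/def2-SVP in the gas phase. Beside it stands a barrier of 30.3 kcal/mol in electronic energy above the minimum at the reactant end of the path at ωB97M-V/def2-TZVP//B3LYP-D3(BJ)/def2-SVP in the gas phase.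

B: How far has the bond change come at that transition state?

A: Judged by how far the bond change has come at the transition state, 74% (under 40% early, over 60% late), the transition state is late; the per cent of the stretch says where it lies on the way, which is another measure.

B: And S4-C1 at the next point we take?

A: At 98% of the stretch of the path in which the bonds change the electronic energy at B3LYP-D3(BJ)/def2-SVP in the gas phase is 20.2 kcal/mol above the minimum at the reactant end of the path, with S4-C1 at 2.93 Å (bond order 0.08). At 98% of that stretch the path is not yet at its end: the energy there lies 2.7 kcal/mol above the minimum at the product end of the path. The calculation finds a 17.5 kcal/mol reaction energy in electronic energy between the minima at the two ends of the path at B3LYP-D3(BJ)/def2-SVP in the gas phase.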